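`COc1ccc(/[C:8](=[N:1]\C)[O:6][C:5](C)=O)cc1`

A para-methoxyphenyl ring sits on C8, a methyl group on N1 and an acetyl group on O6 in the step `COc1ccc(/[C:8](=[N:1]\C)[O:6][C:5](C)=O)cc1>>COc1ccc([C:8]([N:1](C)[C:5](C)=O)=[O:6])cc1`. The step drawn here, read from left to right, is a Mumm rearrangement. The reactant is an acyclic isoimide. C8 carries three substituents: the aryl ring through a carbon-carbon bond, N1 through a double bond and O6 through a single bond. N1 bears the methyl group and has no substituent beyond it and C8. The double bond is drawn with that methyl group cis to the aryl ring and trans to O6. O6 is a bridging oxygen with two single bonds, one to C8 and one to C5. C5 is the carbonyl carbon of the acetyl group: it bears a methyl group and a doubly bonded oxygen atom that carries no label and takes part in none of the changes. The methoxy group stands para to C8 on the ring, and no bond of the ring or of the methoxy group changes. The four atoms N1, C8, O6 and C5 form an open chain with N1 and C5 at its two ends, and every change lies within this chain. N1-C5 forms between the ends of the chain and O6-C5 breaks, so the acetyl group passes from O6 to N1. C8-O6 rises to a double bond and C8-N1 drops to a single bond. The product is an imide with a new carbonyl group at C8, and N1 now bears three carbon substituents: C8, C5 and the methyl group. Counted from the reactant at its lowest located minimum: electronic energies, gas phase, geometries from B3LYP-D3(BJ)/def2-SVP throughout. +0.5 kcal/mol: by so much this step's barrier moves from B3LYP/def2-SVP, 16.1 kcal/mol, to B3LYP-D3(BJ)/def2-SVP, 16.6 kcal/mol. Of its class 52 steps are computed alike: for them that move has a median of -0.9 kcal/mol, and eight of ten lie between -1.8 kcal/mol and +0.3 kcal/mol: this step lies over the upper end of that span. In eight of ten or more of these steps the class's median, added to the barrier at B3LYP/def2-SVP, gave the barrier at B3LYP-D3(BJ)/def2-SVP to within 1.2 kcal/mol: on a next step of the class computed alike allow for that much. For this step the sum is 15.2 kcal/mol and the barrier at B3LYP-D3(BJ)/def2-SVP 16.6 kcal/mol: 1.4 kcal/mol apart, outside the allowance; taken as it is, the barrier at B3LYP/def2-SVP misses that at B3LYP-D3(BJ)/def2-SVP by 0.5 kcal/mol; this step is one of the 52 steps counted.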